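Look at what is drawn before you think about any energy. One molecule, `[CH:8]#[N+:4][NH-:5]`, is a chain of three atoms: a carbon end, C8, with one hydrogen, a central N4 with a formal positive charge, and a nitrogen end, N5, with one hydrogen and a formal negative charge. The other, `C/[CH:1]=[CH:3]\OC(F)(F)F`, is an alkene whose double bond joins C1 and C3. C1 carries a methyl group. C3 carries the trifluoromethoxy group through its oxygen.

So which end meets which? You have two ways to close the ring. One path joins C8 to C1 and N5 to C3: `[CH:8]#[N+:4][NH-:5].C/[CH:1]=[CH:3]\OC(F)(F)F>>C[C@@H:1]1[CH:8]=[N:4][NH:5][C@@H:3]1OC(F)(F)F`. The other joins C8 to C3 and N5 to C1: `[CH:8]#[N+:4][NH-:5].C/[CH:1]=[CH:3]\OC(F)(F)F>>C[C@@H:1]1[NH:5][N:4]=[CH:8][C@@H:3]1OC(F)(F)F`. On each path two new bonds form, C1-C3 drops to a single bond and C8-N4 drops from a triple to a double bond. Each product is a five-membered ring holding C8, N4, N5, C1 and C3. The trifluoromethoxy-bearing carbon ends up on nitrogen in one product and on carbon in the other. What differs is the pairing.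

What would you expect from the structures alone? The forecaster reasoned that the oxygen on C3 would donate into the double bond and push electron density onto C1. It reasoned that the trifluoromethyl group would weaken this donation and leave its direction intact. The forecaster thought that C8 would accept electron density best and that N5 would prefer the electron-poor C3. The forecaster judged that the reverse pairing would be a costly mismatch. The forecaster expected that the path joining C8 to C1 and N5 to C3 would have the lower barrier.

Energies are given in electronic energy at ωB97M-V/def2-TZVP//B3LYP-D3(BJ)/def2-SVP in the gas phase and a barrier is counted from the separated molecules, unless something else is named. The blind forecast that the trifluoromethoxy-bearing carbon at nitrogen path would have the lower barrier does not hold: the barrier in electronic energy above the separated molecules at ωB97M-V/def2-TZVP//B3LYP-D3(BJ)/def2-SVP in the gas phase on the trifluoromethoxy-bearing carbon at nitrogen path, 9.6 kcal/mol, and that on the trifluoromethoxy-bearing carbon at carbon path, 10.3 kcal/mol, are about the same.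

Now go to the transition states, where on each path the reacting atoms form a ring of five atoms. How far have the new bonds come? To read the answer, keep in mind that the bond orders are of Wiberg's kind, in the IAO basis, at B3LYP-D3(BJ)/def2-SVP. The saddle point of the path joining C8 to C1 shows lengths of 2.25 Å for C8-C1 and 2.48 Å for N5-C3 at the transition state of the trifluoromethoxy-bearing carbon at nitrogen path. C8-C1 stands at 28% of its change in bond order, and N5-C3 stands at 20% of its change in bond order.

Now the rival saddle point, where C8 meets C3: it shows lengths of 2.28 Å for C8-C3 and 2.39 Å for N5-C1 at the transition state of the trifluoromethoxy-bearing carbon at carbon path. C8-C3 stands at 28% of its change in bond order, and N5-C1 stands at 24% of its change in bond order. And where do these saddle points stand on the way from reactants to products? The transition state is early in both paths.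

Now set the two barriers side by side. The barrier in electronic energy above the separated molecules at ωB97M-V/def2-TZVP//B3LYP-D3(BJ)/def2-SVP in the gas phase of the trifluoromethoxy-bearing carbon at carbon path and that of the trifluoromethoxy-bearing carbon at nitrogen path lie 0.7 kcal/mol apart, which counts as about the same. Can you name a winner? The trifluoromethoxy-bearing carbon at nitrogen path and the trifluoromethoxy-bearing carbon at carbon path lie too close to name a winner.

What about the end of each path, the relaxed products `C[C@@H]1C=NN[C@@H]1OC(F)(F)F` and `C[C@@H]1NN=C[C@@H]1OC(F)(F)F`? The reaction energy in electronic energy between the separate, relaxed molecules of the two sides at ωB97M-V/def2-TZVP//B3LYP-D3(BJ)/def2-SVP in the gas phase on the trifluoromethoxy-bearing carbon at nitrogen path, -72.4 kcal/mol, is lower than that on the trifluoromethoxy-bearing carbon at carbon path, -66.8 kcal/mol.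

And how do the barriers look at the level used for the geometries? The barrier in electronic energy above the separated molecules at B3LYP-D3(BJ)/def2-SVP in the gas phase on the trifluoromethoxy-bearing carbon at carbon path, 6.6 kcal/mol, is higher than that on the trifluoromethoxy-bearing carbon at nitrogen path, 5.0 kcal/mol.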